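Which of the changing bonds in this step has come furthest by the transition state, and how high does that point lie? Start with the drawing, as you always can with nothing but a pencil: `COC(C[C:5]#[CH:4])OC.C1CO[BH:8]O1>>COC(C/[CH:5]=[CH:4]/[B:8]1OCCO1)OC`. The step drawn here, read from left to right, is a hydroboration of an alkyne by a free monomeric borane, boron and hydrogen adding to one side over four centres. Partner A is `[CH:4]#[C:5]CC(OC)OC`, which bears C4 and C5, and partner B is `[BH:8]1OCCO1`, which bears H8 and B8.

What can you read off these structures? In partner A, C4 is the end of the triple bond and carries a hydrogen. C5 is the inner alkyne carbon, joined to a methylene group, and that methylene leads on to a carbon with two methoxy groups. Partner B is a five-membered ring of boron, two oxygens and two carbons. B8 carries H8. Two bonds form, C4-B8 and C5-H8, and one breaks, B8-H8. C4-C5 is drawn triple on the left and double on the right.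

So the questions are these. Is there an intermediate on the way? Does boron reach C4 at the pace at which H8 reaches C5? The path runs in one stage.

Now for the bonds, and you need a yardstick: by bond order is meant the Wiberg bond order in the IAO basis, by charge the IAO charge, at B3LYP-D3(BJ)/def2-SVP. The optimised structure has C4-B8 at 1.74 Å and C5-H8 at 1.70 Å and B8-H8 at 1.27 Å at the transition state. How far has each bond travelled? Take the new bond to boron: C4-B8 stands at 55% of its change in bond order. And the new bond to hydrogen? C5-H8 stands at 18% of its change in bond order. The old bond? B8-H8 stands at 31% of its change in bond order. Compare them directly: at the transition state, C4-B8 is further along than C5-H8, and at the transition state, C4-B8 is further along than B8-H8. Where does that place the saddle point between the two ends? The three forming and breaking bonds have made 34% of their change in bond order on average at the transition state, and this is an early transition state.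

Which way does charge move on the way up? Partner A has given up 0.24 e of charge at the transition state, and partner B has taken up 0.24 e of charge at the transition state. And the frontier orbitals? The gap from the HOMO of partner B to the LUMO of partner A at B3LYP-D3(BJ)/def2-SVP, 8.8 eV, is larger than the gap from the HOMO of partner A to the LUMO of partner B at B3LYP-D3(BJ)/def2-SVP, 8.1 eV.

Now the energies. Unless something else is named, an energy here is an electronic energy at ωB97M-V/def2-TZVP on geometries from B3LYP-D3(BJ)/def2-SVP in the gas phase and a barrier is counted from the complex of the two partners. How high is the top? The calculation gives a 39.8 kcal/mol barrier in electronic energy above the complex of the two partners at ωB97M-V/def2-TZVP//B3LYP-D3(BJ)/def2-SVP in the gas phase. What does it cost to bend each partner into shape? The electronic distortion energy of partner B at B3LYP-D3(BJ)/def2-SVP in the gas phase, 28.6 kcal/mol, is larger than that of partner A, 9.5 kcal/mol. And where does the step end? You arrive at a reaction energy of -42.5 kcal/mol in electronic energy between the minima at the two ends of the path at ωB97M-V/def2-TZVP//B3LYP-D3(BJ)/def2-SVP in the gas phase.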